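A: If I keep one saddle point and change the level of theory, how far does its barrier differ?

B: Let's start with the drawing itself and take it slowly: `CO[C:1](=[S:9])[O:8][c:5]1ccc(-c2cccc(F)c2)cc1>>CO[C:1]([S:9][c:5]1ccc(-c2cccc(F)c2)cc1)=[O:8]`. On the left, C1 carries a methoxy group, a double bond to S9 and a single bond to O8. O8 in turn sits on C5, a carbon of a benzene ring, and the ring carbon opposite C5 bears a second benzene ring with a fluorine on it. On the right, C5 sits on S9, and C1 has its double bond to O8. Both O8 and S9 are attached to C1, so the aryl group passes between two neighbours of one carbon. The methoxy group stays on C1, and neither benzene ring changes in the drawing.

The step drawn here, read from left to right, is a 1,3 shift of an aryl group from oxygen to sulfur in O-aryl thiono compounds.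

Read bond by bond, C5-O8 breaks and C5-S9 forms. In the same step, O8-C1 rises to a double bond and C1-S9 drops to a single bond. That leaves two questions to hold on to. How high does the saddle point of this step lie? And how far does that height differ from level to level?

We need to be exact about what a level means in this case. The saddle point and the minima on both sides were optimised at B3LYP-D3(BJ)/def2-SVP, and this is the level of the geometry. Every other level here is a single point on those same structures. Unless the sentence names something else, read every energy as electronic energy at B3LYP-D3(BJ)/def2-SVP in the gas phase and every barrier as measured from the reactant at its lowest located minimum.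

Take the shifts ahead of the barriers, one change at a time. Begin with the dispersion term alone. At B3LYP-D3(BJ)/def2-SVP, in electronic energy, the D3(BJ) dispersion term moves the barrier, counted from the reactant at its lowest located minimum, by 0.1 kcal/mol: the two values count as about the same. Now keep the dispersion term and change the basis set. In electronic energy in the gas phase, the change from B3LYP-D3(BJ)/def2-SVP to B3LYP-D3(BJ)/6-31G(d)//B3LYP-D3(BJ)/def2-SVP lowers the barrier, counted from the reactant at its lowest located minimum, by 1.1 kcal/mol.

With both shifts in view, we come to the barriers themselves, in the same order of levels, starting from the level of the geometry. The saddle point of this step has a barrier that comes to 43.6 kcal/mol in electronic energy above the reactant at its lowest located minimum at B3LYP-D3(BJ)/def2-SVP in the gas phase. Beside it stands a barrier that comes to 43.7 kcal/mol in electronic energy above the reactant at its lowest located minimum at B3LYP/def2-SVP//B3LYP-D3(BJ)/def2-SVP in the gas phase. Next comes a barrier that comes to 42.5 kcal/mol in electronic energy above the reactant at its lowest located minimum at B3LYP-D3(BJ)/6-31G(d)//B3LYP-D3(BJ)/def2-SVP in the gas phase. The remaining level gives a barrier that comes to 42.6 kcal/mol in electronic energy above the reactant at its lowest located minimum at B3LYP/6-31G(d)//B3LYP-D3(BJ)/def2-SVP in the gas phase.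

One more quantity belongs to the step: what separates its two ends? The level of the geometry gives a reaction energy that comes to -13.1 kcal/mol in electronic energy between the reactant and the product, each at its lowest located minimum at B3LYP-D3(BJ)/def2-SVP in the gas phase. Beside it stands a reaction energy that comes to -13.1 kcal/mol in electronic energy between the reactant and the product, each at its lowest located minimum at B3LYP/def2-SVP//B3LYP-D3(BJ)/def2-SVP in the gas phase. Next comes a reaction energy that comes to -13.6 kcal/mol in electronic energy between the reactant and the product, each at its lowest located minimum at B3LYP-D3(BJ)/6-31G(d)//B3LYP-D3(BJ)/def2-SVP in the gas phase. The remaining level gives a reaction energy that comes to -13.5 kcal/mol in electronic energy between the reactant and the product, each at its lowest located minimum at B3LYP/6-31G(d)//B3LYP-D3(BJ)/def2-SVP in the gas phase.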